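Which bonds have to be made and broken in `[O:5]=[CH2:4].C#[C:1][CH:6](NC)[NH2:7]>>C#[C:1][CH2:4][OH:5].[H]/[N:7]=[CH:6]/NC`, and how far apart do two calculations on one set of geometries place its barrier?

In this step, as in every member of its class, a carbon-carbon bond forms, a hydrogen-oxygen bond forms, a carbon-carbon bond breaks, a hydrogen-nitrogen bond breaks, a carbon-nitrogen single bond becomes a double bond and a carbon-oxygen double bond becomes a single bond; the members are steps that start from two molecules, all from a public data set and recomputed here. For the class it counts which bonds change and which of them share an atom, nothing else in the molecules; no member has more than 10 non-hydrogen atoms.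

C4-C1 and O5-H7 are the bonds to make, C1-C6 and H7-N7 the bonds to break. Formaldehyde supplies C4 and O5: C4 carries two hydrogens and is joined to O5 by a double bond. The second molecule is an alkyne with a terminal triple bond. C1 is the inner carbon of that triple bond and is singly bonded to C6. C6 carries one hydrogen, a methylamino group and N7, and N7 is an amino nitrogen with two hydrogens, H7 among them. C4-O5 drops to a single bond and C6-N7 rises to a double bond. At the saddle point the reacting atoms form a ring of six atoms: C1, C4, O5, H7, N7 and C6. Two molecules come out. Propargyl alcohol holds the new C4-C1 bond, with C4 bearing two hydrogens and the hydroxyl oxygen O5, which now carries the former H7. The other product is an amidine with its new double bond between C6 and N7, and N7 now bears one hydrogen.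

Electronic energies in the gas phase, barriers from the separated molecules; both levels on geometries from B3LYP-D3(BJ)/def2-SVP. This step's barrier reads 28.6 kcal/mol at B3LYP/def2-SVP and 23.2 kcal/mol at B3LYP-D3(BJ)/def2-SVP, a move by -5.4 kcal/mol. The 98 steps of its class computed alike show -7.1 kcal/mol in the median for that change, eight of ten between -8.4 kcal/mol and -5.4 kcal/mol: this step lies at the upper edge of that span. For a next step of this class computed alike, add the class's median to its barrier at B3LYP/def2-SVP and allow 1.7 kcal/mol either way for the barrier at B3LYP-D3(BJ)/def2-SVP: the sum lay that near in eight of ten or more of the steps counted. With nothing added this step's barrier at B3LYP/def2-SVP lies 5.4 kcal/mol from the one at B3LYP-D3(BJ)/def2-SVP; the class's median brings it to 21.5 kcal/mol, which is 1.7 kcal/mol off: within the allowance. This step is one of the 98 steps counted.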